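What can be trusted before anything is computed? Only the drawing. The azide `C=C[N:5]=[N+:9]=[N-:7]` carries a vinyl group on N5, has N9 in the middle of its chain, and ends in N7, which bears no substituent. The alkyne `c1cncc(C[C:3]#[CH:1])c1` has a hydrogen on C1, while C3 carries a methylene group that links it to a pyridine ring. Two bonds must form to close a five-membered ring, and the drawing allows two ways of laying the triple bond across the azide. One path joins C1 to N5 and C3 to N7, placing the substituted carbon at the terminal nitrogen: `C=C[N:5]=[N+:9]=[N-:7].c1cncc(C[C:3]#[CH:1])c1>>C=C[n:5]1[n:9][n:7][c:3](Cc2cccnc2)[cH:1]1`. Its product is `C=C[n:5]1[cH:1][c:3](Cc2cccnc2)[n:7][n:9]1`. The other path joins C3 to N5 and C1 to N7, placing the substituted carbon at the substituted nitrogen: `C=C[N:5]=[N+:9]=[N-:7].c1cncc(C[C:3]#[CH:1])c1>>C=C[n:5]1[n:9][n:7][cH:1][c:3]1Cc1cccnc1`. Its product is `C=C[n:5]1[n:9][n:7][cH:1][c:3]1Cc1cccnc1`. In both rings N9 stands between N5 and N7, and C1 and C3 are neighbours.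

What might the structures alone lead one to expect? The forecaster reasoned that the methylene group would insulate the triple bond from the pyridine ring. It thought that neither alkyne carbon would then carry a strong electronic bias. It argued that the choice would fall to how close the groups come to each other. The forecaster expected that the arm on C3 would pass near the vinyl group on the path joining C3 to N5. It reasoned that the arm would keep away from the vinyl group on the path joining C3 to N7. The forecaster expected that the path with the substituted carbon at the terminal nitrogen would have the lower barrier. It reasoned that the two transition states would lie close, given a small vinyl group and a flexible arm.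

Unless something else is named, an energy here is an electronic energy at ωB97M-V/def2-TZVP on geometries from B3LYP-D3(BJ)/def2-SVP in the gas phase and a barrier is counted from the separated molecules. The blind forecast that the substituted carbon at terminal nitrogen path would have the lower barrier does not hold: the barrier in electronic energy above the separated molecules at ωB97M-V/def2-TZVP//B3LYP-D3(BJ)/def2-SVP in the gas phase on the substituted carbon at terminal nitrogen path, 20.7 kcal/mol, is higher than that on the substituted carbon at substituted nitrogen path, 18.7 kcal/mol.

How wide is the gap? The barrier in electronic energy above the separated molecules at ωB97M-V/def2-TZVP//B3LYP-D3(BJ)/def2-SVP in the gas phase of the substituted carbon at substituted nitrogen path lies 2.0 kcal/mol below that of the substituted carbon at terminal nitrogen path. The blind forecast of 1.2 kcal/mol for the gap by which the substituted carbon at terminal nitrogen path would lie below the other, both barriers taken in electronic energy above the separated molecules at ωB97M-V/def2-TZVP//B3LYP-D3(BJ)/def2-SVP in the gas phase, came out 3.2 kcal/mol too large. The substituted carbon at substituted nitrogen path is favoured over the substituted carbon at terminal nitrogen path, of the paths computed.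

What do the two transition states look like? The terms need fixing before any structure is read: charges are IAO charges and bond orders are Wiberg bond orders in the IAO basis, at B3LYP-D3(BJ)/def2-SVP. The optimised structure has lengths of 2.21 Å for N5-C1 and 2.16 Å for N7-C3 at the transition state of the substituted carbon at terminal nitrogen path. At the transition state of the substituted carbon at terminal nitrogen path, N7-C3 and N5-C1 are about equally far along. The rival structure has lengths of 2.25 Å for N5-C3 and 2.10 Å for N7-C1 at the transition state of the substituted carbon at substituted nitrogen path. How far has each path come overall? The transition state is early in both paths.

Does the unsubstituted end of the azide carry a different charge on the two paths? The charge on N7 at the transition state of the substituted carbon at terminal nitrogen path, -0.15 e, and that at the transition state of the substituted carbon at substituted nitrogen path, -0.14 e, are about the same.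

And what of the products at the far end of each path? The reaction energy in electronic energy between the separate, relaxed molecules of the two sides at ωB97M-V/def2-TZVP//B3LYP-D3(BJ)/def2-SVP in the gas phase on the substituted carbon at terminal nitrogen path, -73.3 kcal/mol, and that on the substituted carbon at substituted nitrogen path, -72.6 kcal/mol, are about the same.

One check remains: what do the barriers look like at the level of the geometries themselves? The barrier in electronic energy above the separated molecules at B3LYP-D3(BJ)/def2-SVP in the gas phase on the substituted carbon at terminal nitrogen path, 14.4 kcal/mol, is higher than that on the substituted carbon at substituted nitrogen path, 12.0 kcal/mol.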